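Take the reactant end of the path, where no bond has started to change: there is one open-chain molecule, with a formal negative charge on one nitrogen and a formal positive charge on the nitrogen next to it. The step, with labels on the reacting atoms, is `CC[C:7](=[O:3])[N-:4][N+:1]#[C:8]c1ccccc1>>CC[c:7]1[o:3][c:8](-c2ccccc2)[n:1][n:4]1`. The step drawn here, read from left to right, is a ring closure of an N-acyl nitrile imine to a 1,3,4-oxadiazole.

In the reactant, `CC[C:7](=[O:3])[N-:4][N+:1]#[C:8]c1ccccc1`, the reacting chain runs from O3 through C7, N4 and N1 to C8. C7 is a carbonyl carbon: it holds O3 by a double bond, carries an ethyl group and is joined to N4. N4 bears the formal negative charge and has two neighbours, C7 and N1. N1 bears the formal positive charge and is joined to C8 by a triple bond. C8 carries a phenyl group directly, and its only other neighbour is N1. O3 has C7 as its one neighbour. None of the five reacting atoms bears a hydrogen. Counted along the chain, O3 and C8 stand at the two ends, with C7, N4 and N1 between them.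

The product, `CC[c:7]1[o:3][c:8](-c2ccccc2)[n:1][n:4]1`, holds the same atoms, and O3 is now bonded to both C7 and C8, so the chain has become a ring. The ring of the product has five members: one oxygen, two nitrogens and two carbons. It is drawn with no formal charge on any atom.

One bond forms: C8-O3 is the new bond, and it closes the ring. No bond is drawn as breaking. Three further bonds change their order. C7-O3 drops to a single bond. N4-C7 rises to a double bond. C8-N1 drops to a double bond.

The substituents stay where they are. The ethyl group remains on C7 and the phenyl group remains on C8, and no bond within either group changes. Of the two atoms that join, C8 bears the phenyl group, while O3 is bonded to C7, which bears the ethyl group. Both ends of the new bond belong to the one molecule, and no second partner enters the step.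

How far a bond has come means the share that it has made of its change in Wiberg bond order between the path's two ends; energies are electronic, at B3LYP-D3(BJ)/def2-SVP, in the gas phase, counted from the minimum at the reactant end of the path. 6.5 kcal/mol up to the saddle point, -32.1 kcal/mol from end to end of the path. The saddle point has C8-O3 at 2.32 Å (bond order 0.21). The 97 steps of its class, computed alike, have a median of 16% for how far the forming bond has come at the saddle point, and eight of ten lie between 15% and 17%; here it is 16%: this step lies at that median. Halved at the median of their reaction energies, -31.8 kcal/mol, these steps show a median of 16% at the saddle points of the more downhill half and of 16% in the other half: within a point of each other: in this class the two halves do not part; this step is of the more downhill half. From class to class: of the 154 classes computed alike, the third whose median reaction energies are the most downhill (-108.0 kcal/mol to -35.0 kcal/mol) has its classes' saddle points at a median of 26%, the middle third 39%, the third at the uphill end (-10.0 kcal/mol to +38.3 kcal/mol) 51%; this step's class, at -31.8 kcal/mol, is of the middle third; for related steps textbooks know this direction, the more downhill the earlier the saddle point, as the Hammond postulate. Eight of ten or more of the steps of this step's class keep within one point of its median; allow for as much on a next step of the class. With the geometries unchanged, a better level, ωB97M-V/def2-TZVP, gives this step a reaction energy of -41.4 kcal/mol. At ωB97M-V/def2-TZVP the median reaction energy for this step's class would be about -41 kcal/mol in place of -31.8 kcal/mol.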